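`COC(=O)[C:5](C)=[N+:3]=[N-:4].C[C:1]#[C:8]CO`

The diazo compound has one carbon at its reacting end, C5, and that carbon carries a methyl group and the ester group. C5 is bonded to N3, which bears a formal positive charge, and N3 is bonded to the terminal N4, which bears a formal negative charge. The alkyne has its triple bond between C1 and C8. C1 carries a methyl group, and C8 carries a hydroxymethyl group. Neither alkyne carbon carries a hydrogen atom. Written out with its labels, the reaction is `COC(=O)[C:5](C)=[N+:3]=[N-:4].C[C:1]#[C:8]CO>>COC(=O)[C@:5]1(C)[N:3]=[N:4][C:8](CO)=[C:1]1C`.

The step drawn here, read from left to right, is a 1,3-dipolar cycloaddition of a diazo compound to an alkyne.

Reading across the arrow, two bonds form: C5-C1 and N4-C8. These join the two ends of the chain C5, N3, N4 to the two alkyne carbons, so a ring closes. The drawn product has a five-membered ring with two neighbouring nitrogens. In that ring C5 stands beside C1, and N4 stands beside C8. The methyl group on C1 and the hydroxymethyl group on C8 stay on their carbons, and C5 keeps both its methyl group and the ester group. C5-N3 drops to a single bond. C1-C8, a triple bond on the left of the arrow, is a double bond in the ring on the right. The formal charges on N3 and N4 are gone in the drawn product.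

Two sets of terms are needed from here on. What follows is electronic energy at B3LYP-D3(BJ)/def2-SVP in the gas phase, with each barrier counted from the complex of the two partners, wherever nothing else is named. Here by bond order is meant the Wiberg bond order in the IAO basis, by charge the IAO charge. The path has a single stage.

Where on the path does the transition state lie? The transition state comes at 34% of the stretch of the path in which the bonds change. The pairs to look at are C5 with C1 and N4 with C8: at 34% of the stretch of the path in which the bonds change, the electronic energy at B3LYP-D3(BJ)/def2-SVP in the gas phase is 23.7 kcal/mol above the complex of the two partners, with C5-C1 at 2.29 Å (bond order 0.28), N4-C8 at 2.21 Å (0.29).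

How high does that saddle point stand? The calculation gives a 23.7 kcal/mol barrier in electronic energy above the complex of the two partners at B3LYP-D3(BJ)/def2-SVP in the gas phase. Right beside it stands a 24.8 kcal/mol barrier in electronic energy above the complex of the two partners at ωB97M-V/def2-TZVP//B3LYP-D3(BJ)/def2-SVP in the gas phase.

How far have the two forming bonds come at the saddle point? At the transition state the two forming bonds stand, on average, at 28% of their change in bond order; under 40% counts as early and over 60% as late, so it is early; the per cent of the stretch measures something else, the place on the way.

Then look at C5-C1 and N4-C8 again: at 75% of the stretch of the path in which the bonds change, the electronic energy at B3LYP-D3(BJ)/def2-SVP in the gas phase is 3.3 kcal/mol below the complex of the two partners, with C5-C1 at 1.82 Å (bond order 0.79), N4-C8 at 1.78 Å (0.80).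

The point at 75% of that stretch is not the path's end: its energy stands 33.9 kcal/mol above the minimum at the product end of the path. Over the step as drawn, the calculation finds a reaction energy that comes to -37.2 kcal/mol in electronic energy between the minima at the two ends of the path at B3LYP-D3(BJ)/def2-SVP in the gas phase.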